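Which bonds have to be made and broken, and between which labelled atoms, can be read from the reaction as drawn: `CCOC(=O)c1ccc(/[N:5]=[C:3](\C)[N:4]=[N+:9]=[N-:8])cc1>>CCOC(=O)c1ccc(-[n:5]2[c:3](C)[n:4][n:9][n:8]2)cc1`. As drawn, from left to right, this step is an azide-tetrazole ring closure. On the left stands an imidoyl azide. Its carbon C3 is joined by a double bond to N5 and by single bonds to N4 and to a methyl group. N4 opens the azide chain of three nitrogens, N4, N9 and N8, which is drawn with double bonds along its length, a formal positive charge on the middle nitrogen N9 and a formal negative charge on the terminal nitrogen N8. N5 carries a benzene ring, and the position para to N5 on that ring holds an ethyl ester group. On the right stands a tetrazole, a five-membered ring of one carbon and four nitrogens that runs N5, C3, N4, N9, N8 and back to N5, with no formal charge on any atom. The new bond is N5-N8, which joins the terminal nitrogen of the azide chain to N5 and closes the ring. No bond breaks as drawn. In a Kekulé drawing of the ring, N5-C3 and N4-N9 each drop to a single bond and C3-N4 rises to a double bond. N8, one end of the new bond, bears no substituent. N5, the other end, is bonded in the product to three atoms: C3, N8 and a carbon of the benzene ring. The geometries come from B3LYP-D3(BJ)/def2-SVP and stay the same at both levels; the comparison is of electronic energies in the gas phase; each reaction energy is taken between the reactant and the product, each at its lowest located minimum. This step's reaction energy is -9.8 kcal/mol at B3LYP/def2-SVP and -10.7 kcal/mol at B3LYP-D3(BJ)/def2-SVP, a shift of -0.9 kcal/mol. Among the 401 steps counted for this class, the median shift is -0.8 kcal/mol and eight of ten fall between -1.2 kcal/mol and -0.3 kcal/mol; this step is among those counted and lies inside that span. As to a further step of the class, the reaction energy at B3LYP-D3(BJ)/def2-SVP is estimated as the one at B3LYP/def2-SVP less 0.8 kcal/mol, usually to within 0.5 kcal/mol, as far as that span reaches from the median; it is the shift's spread that the margin measures: how near either level comes to the true value is another matter. Applied to this step, the rule turns -9.8 kcal/mol into -10.6 kcal/mol (less 0.8 kcal/mol), where B3LYP-D3(BJ)/def2-SVP gives -10.7 kcal/mol; the two values lie 0.1 kcal/mol apart, inside the margin.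

How often such an estimate holds was counted on some computed cases of the class; for further cases it may hold less often.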